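How far does a change in a side chain reach into the transfer of two hydrogens from `[BH3-][NH3+]` to a ketone? The step itself is the same in both reactions, drawn here for the first of them: `[BH3-:7][NH3+:8].C[C:6](CC1OCCO1)=[O:4]>>[BH2:7][NH2:8].C[C@@H:6](CC1OCCO1)[OH:4]`. H7 leaves B7 and arrives at C6, and H8 leaves N8 and arrives at O4: H7-C6 and H8-O4 form, B7-H7 and H8-N8 break, and C6-O4 drops to a single bond.

In each ketone C6 carries a methyl group and a methylene carbon. The two reactions differ in what stands on that methylene carbon: a ring with two oxygen atoms, joined through the carbon between them, in `C[C:6](=[O:4])CC1OCCO1`, and a methylene carbon carrying the ester group in `COC(=O)CC[C:6](C)=[O:4]`. The first atom of the varied group lies two bonds from C6, on no reacting atom and next to none. Does a group at that distance touch the barrier at all? If it does, does the change show at the carbon end of the transfer, at the oxygen end, or in the charges?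

Barriers are counted from the separated molecules; unless something else is named they are given in electronic energy, in the gas phase, at ωB97M-V/def2-TZVP//B3LYP-D3(BJ)/def2-SVP. In the calculation, going from the 1,3-dioxolan-2-yl member to the (methoxycarbonyl)methyl member lowers the barrier in electronic energy above the separated molecules at ωB97M-V/def2-TZVP//B3LYP-D3(BJ)/def2-SVP in the gas phase by 2.4 kcal/mol, from 7.0 kcal/mol to 4.6 kcal/mol.

Next come the two transition states. By bond order is meant the Wiberg bond order in the IAO basis, by charge the IAO charge, at B3LYP-D3(BJ)/def2-SVP. The varied group stands on the side of C6. The hydrogen to ask about next is H7: how far has it moved between B7 and C6? At the transition state of the 1,3-dioxolan-2-yl member, B7-H7 and H7-C6 are about equally far along, and at the transition state of the (methoxycarbonyl)methyl member, B7-H7 and H7-C6 are about equally far along. Then the other hydrogen, on its way from N8 to O4: how do its two bonds stand? At the transition state of the 1,3-dioxolan-2-yl member, H8-O4 and H8-N8 are about equally far along; H8-O4 and H8-N8 are about equally far along at the transition state of the (methoxycarbonyl)methyl member. And how do the two breaking bonds, B7-H7 and H8-N8, compare? B7-H7 is further along than H8-N8 at the transition state of the (methoxycarbonyl)methyl member.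

Now the whole of each transition state, bond progress and charges alike: the two members are about the same in the mean share of their change in bond order that the four forming and breaking bonds have made, the charge on H8, the charge on N8, the charge on H7, the charge on O4 and the synchronicity, all at the transition state. Boron and the carbonyl carbon remain. The charge on B7 at the transition state of the 1,3-dioxolan-2-yl member, -0.18 e, is more negative than that at the transition state of the (methoxycarbonyl)methyl member, -0.15 e. The carbonyl carbon, for its part, shows a charge of 0.32 e on C6 at the transition state of the 1,3-dioxolan-2-yl member, beside a charge of 0.30 e on C6 at the transition state of the (methoxycarbonyl)methyl member.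

Where does each step end? Both reactions give `BN` and an alcohol, `C[C@H](O)CC1OCCO1` in one case and `COC(=O)CC[C@H](C)O` in the other. The reaction energy in electronic energy between the separate, relaxed molecules of the two sides at ωB97M-V/def2-TZVP//B3LYP-D3(BJ)/def2-SVP in the gas phase for the 1,3-dioxolan-2-yl member, -21.4 kcal/mol, is lower than that for the (methoxycarbonyl)methyl member, -19.7 kcal/mol. Finally, the barrier in electronic energy above the separated molecules at B3LYP-D3(BJ)/def2-SVP in the gas phase for the (methoxycarbonyl)methyl member, -2.8 kcal/mol, is lower than that for the 1,3-dioxolan-2-yl member, 0.8 kcal/mol.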